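`C=[C:1]=[C:6](N)/[N:5]=[CH:8]/N`

Question: how does H8 travel from C8 to C1 in `C=[C:1]=[C:6](N)/[N:5]=[CH:8]/N`, and what does the journey cost?

The structures as drawn give the starting position. C1 is the middle carbon of a cumulated pair of double bonds, with a terminal methylene group on one side and C6 on the other. C6 carries an amino group and is singly bonded to N5. N5 is doubly bonded to C8, and C8 carries a second amino group and H8. In the product `C=[CH:1]/[C:6](N)=[N:5]\[C-:8]=[NH2+]` the hydrogen sits on C1. C8 is drawn with a negative formal charge next to a nitrogen drawn with a positive one. Two bonds to hydrogen are involved: C1-H8 forms and C8-H8 breaks. In the skeleton, C6-C1 and N5-C8 drop to single bonds, and C6-N5 and the bond from C8 to its amino nitrogen rise to double bonds. The chain C8, N5, C6, C1 plus the moving H8 makes a ring of five atoms at the transition state.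

From the structures alone, the forecaster reasoned that a hydrogen bridge in a ring of this size would be geometrically awkward. It reasoned that the receiving orbital on C1 should be poorly aligned with the bond being given up. The forecaster judged the charge-separated product to be much less stable than the neutral reactant in the gas phase, so it expected a transition state that resembles the product. The forecaster thought the bond at C8 was fairly strong, and it therefore expected the stretching of that bond to run ahead of the making of the new one. It pictured a continuous migration over one saddle, with no plateau expected on the way. From the awkward bridge, the character of C1 and the unfavourable energy balance it guessed a high barrier.

Now along the path, with two conventions set down beforehand. For the energies, barriers are counted from the minimum at the reactant end of the path; unless something else is named they are given in electronic energy, in the gas phase, at B3LYP-D3(BJ)/def2-SVP. For the bonds, the bond orders are of Wiberg's kind, in the IAO basis.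

Where is the top of the path? In the calculation, the transition state comes at 32% of the stretch of the path in which the bonds change. The climb to that top comes out as a barrier of 25.9 kcal/mol in electronic energy above the minimum at the reactant end of the path at B3LYP-D3(BJ)/def2-SVP in the gas phase. Beside it stands a barrier of 28.9 kcal/mol in electronic energy above the minimum at the reactant end of the path at ωB97M-V/def2-TZVP//B3LYP-D3(BJ)/def2-SVP in the gas phase. On the height, the blind forecast of 48.0 kcal/mol for the barrier in electronic energy above the minimum at the reactant end of the path at B3LYP-D3(BJ)/def2-SVP in the gas phase came out 22.1 kcal/mol too high. On the location of the saddle, the blind forecast that the transition state would be late does not hold: judged by how far the bond changes have come, the transition state is central.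

How do the two bonds to H8 stand relative to each other at the top? The calculation finds that at the transition state, C8-H8 and C1-H8 are about equally far along. On the sequence, the blind forecast that C8-H8 would change before C1-H8 along the path stays open: the calculation does not settle it.

Beyond the saddle the thing to look at is which carbon holds H8. The calculation gives that at 52% of the stretch of the path in which the bonds change the electronic energy at B3LYP-D3(BJ)/def2-SVP in the gas phase is 17.3 kcal/mol above the minimum at the reactant end of the path, with C1-H8 at 1.13 Å (bond order 0.78), C8-H8 at 1.82 Å (0.13).

What remains to inspect is the end of the stretch, where the distance of H8 from C8 and the remaining height are of interest. There, at 96% of that stretch the energy is 9.6 kcal/mol, with C1-H8 at 1.10 Å (bond order 0.88), C8-H8 at 2.20 Å (0.05).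

On the profile as a whole, the blind forecast that the path would run in one stage holds: the path has a single stage.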